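`c1ccc([CH:4]=[N+:9]=[N-:2])cc1.FC(F)[C:6]#[CH:3]>>FC(F)[C:6]1=[CH:3][C@@H:4](c2ccccc2)[N:9]=[N:2]1`

`C[Si](C)(C)[CH:4]=[N+:9]=[N-:2].FC(F)[C:6]#[CH:3]>>C[Si](C)(C)[C@@H:4]1[N:9]=[N:2][C:6](C(F)F)=[CH:3]1`

One class holds both reactions shown: taken from left to right as drawn, either one is a 1,3-dipolar cycloaddition of a diazo compound to an alkyne.

The phenyl member and the trimethylsilyl member take the same alkyne on the left-hand side, with a triple bond between C3, which carries a hydrogen, and C6, which carries the difluoromethyl group. Beside it stands a diazo compound, in which C4 is doubly bonded to N9 and N9 doubly bonded to N2, with a formal positive charge on N9 and a formal negative charge on N2. The right-hand side of each reaction is a single molecule without formal charges, built on a five-membered ring of C3, C4, N9, N2 and C6. The right-hand side has two bonds that the left-hand side lacks: C4-C3 forms and N2-C6 forms. No bond between the labelled atoms is gone. C4-N9 drops to a single bond, and C3-C6 is drawn as a double bond on the right-hand side. The one changed group stands on C4: a phenyl group in the phenyl member, and a trimethylsilyl group, bonded through silicon, in the trimethylsilyl member. On both sides it sits directly on an atom whose bonds change, and on the right-hand side that atom is the ring carbon between C3 and N9.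

Two reaction energies within 1.0 kcal/mol of each other are too close to call; otherwise the more negative one is named as the lower; a reaction energy is, for both members, the difference between the separate, relaxed molecules of the two sides, left-hand side subtracted from right-hand side; the reaction energies compared are electronic ones, for the gas phase; the four numbers rest on the structures optimised at B3LYP-D3(BJ)/def2-SVP. At B3LYP-D3(BJ)/def2-SVP the phenyl member shows a reaction energy of -52.5 kcal/mol, the trimethylsilyl member one of -61.7 kcal/mol; the difference comes to 9.2 kcal/mol, and the lower value belongs to the trimethylsilyl member. The phenyl member's reaction energy at ωB97M-V/def2-TZVP amounts to -56.4 kcal/mol, the trimethylsilyl member's to -62.3 kcal/mol: a difference of 5.9 kcal/mol, and the trimethylsilyl member lies lower. On paper, the trimethylsilyl member's reaction forwards and the phenyl member's backwards add up to an exchange, whose energy is the trimethylsilyl member's reaction energy less the phenyl member's. From B3LYP-D3(BJ)/def2-SVP to ωB97M-V/def2-TZVP, -3.9 kcal/mol is the shift of the phenyl member's reaction energy and -0.6 kcal/mol that of the trimethylsilyl member's: the difference goes from -9.2 kcal/mol to -5.9 kcal/mol, a change of 3.3 kcal/mol. For this class the count runs over 566 pairs, which draw on 491 reactions: by size, reaction energies shift by 2.5 kcal/mol in the median and differences change by 0.5 kcal/mol; eight in ten differences change by no more than 1.4 kcal/mol; for the 448 pairs that can be ranked at B3LYP-D3(BJ)/def2-SVP, the ranking at ωB97M-V/def2-TZVP is the same in 405, reversed in 11 and too close to call in 32; the pairs counted for the class include this pair. Looking ahead to the next pair of this class, the difference at B3LYP-D3(BJ)/def2-SVP is kept as the estimate at ωB97M-V/def2-TZVP, with 1.4 kcal/mol either way covering eight cases out of ten; of the 448 ranked pairs the ranking survives in 405; one reaction energy alone shifts by 2.5 kcal/mol in the median, at least double the 0.5 kcal/mol of a difference; agreement between the two settings is counted; the accuracy of either level is a separate matter. For this pair the rule is off by 3.3 kcal/mol, a miss outside the 1.4 kcal/mol that covers eight pairs in ten; at B3LYP-D3(BJ)/def2-SVP as at ωB97M-V/def2-TZVP, the lower reaction energy belongs to the trimethylsilyl member.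

How often such an estimate holds was counted on some computed cases of the class; for further cases it may hold less often.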